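On the left of `Cl[C:7]1=[C:1](c2ccccn2)[O:4][C:10](=[O:8])[C:9]1=[O:5]>>[O+:8]#[C-:10].Cl[C:7]([C:1](c1ccccn1)=[O:4])=[C:9]=[O:5]` stands a five-membered ring built from C1, C7, C9, C10 and O4. C1 bears a pyridine ring and is bonded to the ring oxygen O4. C7 bears the chlorine. C9 and C10 are neighbouring carbonyl carbons, C9 carrying O5 and C10 carrying O8, and C10 is also the ring partner of O4.

The step drawn here, read from left to right, is a loss of carbon monoxide from a furan-2,3-dione to an alpha-oxoketene.

Reading the two sides against each other settles which bonds go. Two bonds break, O4-C10 and C10-C9, and C10 leaves the ring with O8 as carbon monoxide. The ring is then open. O4-C1 rises to a double bond, C7-C1 drops to a single bond, C9-C7 rises to a double bond and C10-O8 rises to a triple bond. On the right, C7 keeps the chlorine, and C1 keeps the pyridine ring.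

That is one saddle point between two ends. How high is it, and how many numbers can honestly be called its barrier? How far do they spread when the kind of energy, the level or the medium is changed?

The height needs a convention. What follows is electronic energy at ωB97M-V/def2-TZVP on geometries from B3LYP-D3(BJ)/def2-SVP in the gas phase wherever nothing else is named, with each barrier counted from the reactant at its lowest located minimum. On that footing the step has a 33.1 kcal/mol barrier in electronic energy above the reactant at its lowest located minimum at ωB97M-V/def2-TZVP//B3LYP-D3(BJ)/def2-SVP in the gas phase.

What happens when the bare electronic energy gives way to other kinds of energy? Zero-point energy enters first, and the calculation has a 30.1 kcal/mol barrier in electronic energy with zero-point energy above the reactant at its lowest located minimum at ωB97M-V/def2-TZVP//B3LYP-D3(BJ)/def2-SVP in the gas phase. Enthalpy comes next, with a 30.9 kcal/mol barrier in enthalpy above the reactant at its lowest located minimum at ωB97M-V/def2-TZVP//B3LYP-D3(BJ)/def2-SVP in the gas phase. Free energy brings a 28.6 kcal/mol barrier in free energy (harmonic, 1 atm) above the reactant at its lowest located minimum at ωB97M-V/def2-TZVP//B3LYP-D3(BJ)/def2-SVP in the gas phase. A separate treatment of the low modes brings a 29.2 kcal/mol barrier in free energy (low modes after Grimme, 1 atm) above the reactant at its lowest located minimum at ωB97M-V/def2-TZVP//B3LYP-D3(BJ)/def2-SVP in the gas phase.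

What about the standard state? The standard state of a dissolved species is the fixed concentration at which its free energy is quoted. Here the step has a 28.6 kcal/mol barrier in free energy (harmonic, 1 M) above the reactant at its lowest located minimum at ωB97M-V/def2-TZVP//B3LYP-D3(BJ)/def2-SVP in the gas phase. With the low modes treated separately, it has a 29.2 kcal/mol barrier in free energy (low modes after Grimme, 1 M) above the reactant at its lowest located minimum at ωB97M-V/def2-TZVP//B3LYP-D3(BJ)/def2-SVP in the gas phase.

Does the choice of level move the saddle point's height on unchanged geometries? Side by side, the barrier in electronic energy above the reactant at its lowest located minimum in the gas phase, always with the saddle point and the minima on both sides as optimised at B3LYP-D3(BJ)/def2-SVP, comes to 34.8 kcal/mol at B3LYP-D3(BJ)/def2-SVP, 34.2 kcal/mol at B3LYP/6-31G(d), 39.0 kcal/mol at PBE0-D3(BJ)/def2-TZVP, 39.1 kcal/mol at ωB97X-D/def2-SVP and 33.1 kcal/mol at ωB97M-V/def2-TZVP. Set against the level of the geometries themselves, going from B3LYP-D3(BJ)/def2-SVP to B3LYP/6-31G(d)//B3LYP-D3(BJ)/def2-SVP, in electronic energy in the gas phase, moves the barrier, counted from the reactant at its lowest located minimum, by 0.6 kcal/mol, which counts as about the same. The same comparison continues: going from B3LYP-D3(BJ)/def2-SVP to PBE0-D3(BJ)/def2-TZVP//B3LYP-D3(BJ)/def2-SVP, in electronic energy in the gas phase, raises the barrier, counted from the reactant at its lowest located minimum, by 4.2 kcal/mol. It closes as follows: going from B3LYP-D3(BJ)/def2-SVP to ωB97X-D/def2-SVP//B3LYP-D3(BJ)/def2-SVP, in electronic energy in the gas phase, raises the barrier, counted from the reactant at its lowest located minimum, by 4.3 kcal/mol.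

The surrounding medium remains, with two continuum models for each of two solvents. For the first solvent, going from the gas phase to a conductor-like polarizable continuum model of toluene at B3LYP-D3(BJ)/def2-SVP, in electronic energy, raises the barrier, counted from the reactant at its lowest located minimum, by 1.5 kcal/mol. With its second model, going from the gas phase to the SMD (solvation model based on density) continuum model of toluene at B3LYP-D3(BJ)/def2-SVP, in electronic energy, raises the barrier, counted from the reactant at its lowest located minimum, by 2.6 kcal/mol. For the other solvent, going from the gas phase to a conductor-like polarizable continuum model of acetonitrile at B3LYP-D3(BJ)/def2-SVP, in electronic energy, raises the barrier, counted from the reactant at its lowest located minimum, by 2.8 kcal/mol. With its second model, going from the gas phase to the SMD (solvation model based on density) continuum model of acetonitrile at B3LYP-D3(BJ)/def2-SVP, in electronic energy, raises the barrier, counted from the reactant at its lowest located minimum, by 4.1 kcal/mol.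

Where does the step lead?

The step has a 17.8 kcal/mol reaction energy in electronic energy between the minima at the two ends of the path at ωB97M-V/def2-TZVP//B3LYP-D3(BJ)/def2-SVP in the gas phase.

It also has a 24.7 kcal/mol reaction energy in electronic energy between the minima at the two ends of the path at B3LYP-D3(BJ)/def2-SVP in the gas phase.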